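`O=[C:1]([CH:7]=[N+:3]=[N-:4])[CH2:6]C1CCCC1`

Start with what you can read off the reacting atoms as drawn. The reactant is a single molecule, a diazo ketone. C1 is a carbonyl carbon: it carries the oxygen, and its two carbon neighbours are C7 and C6. C7 bears one hydrogen and the diazo group, with a formal positive charge on N3 and a formal negative charge on N4. C6 is a methylene carbon, and attached to it is a cyclopentyl group, a saturated ring of five carbons. You can follow every one of these atoms through the labels: `O=[C:1]([CH:7]=[N+:3]=[N-:4])[CH2:6]C1CCCC1>>[N:4]#[N:3].O=[C:1]=[CH:7][CH2:6]C1CCCC1`. As drawn, from left to right, this step is a Wolff rearrangement.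

What do you count across the arrow? Two bonds break, C6-C1 and C7-N3, and one bond forms, C6-C7. So the methylene carbon C6, with its cyclopentyl group, is attached to C1 on the left and to C7 on the right. Where do the two nitrogen atoms go? C7-N3 is the bond that held them, and once it is gone, N3 and N4 stand apart as one molecule of dinitrogen, in which N3-N4 rises to a triple bond. The formal charges of the diazo group are gone from the drawing as well. And what is new between the two carbons left behind? C1-C7 rises to a double bond. The organic product is a ketene: C1 now bears the oxygen and C7 and nothing else, with a double bond to each, and C7 bears its hydrogen and C6.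

Counted from the reactant at its lowest located minimum: electronic energies, gas phase, geometries from B3LYP-D3(BJ)/def2-SVP throughout. This step's barrier reads 43.7 kcal/mol at B3LYP/def2-SVP and 43.6 kcal/mol at B3LYP-D3(BJ)/def2-SVP, a move by -0.1 kcal/mol. Among the 97 steps of its class computed alike the median move is 0.0 kcal/mol; between -0.7 kcal/mol and +0.8 kcal/mol lie eight of ten: this step lies inside that span. The class's median move, 0.0 kcal/mol, is small: what counts on a next step of this class computed alike is the allowance: the barrier at B3LYP/def2-SVP with the median added came within 0.8 kcal/mol of the barrier at B3LYP-D3(BJ)/def2-SVP in eight of ten or more of these steps. On this step itself 43.7 kcal/mol with the median added gives 43.7 kcal/mol, 0.1 kcal/mol from the 43.6 kcal/mol at B3LYP-D3(BJ)/def2-SVP: within that allowance. This step's barrier is better taken from ωB97M-V/def2-TZVP, which on the same geometries gives 33.4 kcal/mol.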